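The question is how high the barrier is for `CC(C)c1s/c(n(C)[c:2]1[Cl:3])=N\S(=O)(=O)c1c(ccc(c1)Cl)C#N.c1ccc[n-:6]1>>O=S(c1cc(Cl)ccc1C#N)(/N=c1/n(C)[c:2](-[n:6]2cccc2)c(C(C)C)s1)=O.[Cl-:3]`, and how long C2-N6 and C2-Cl3 are at the saddle point.

The forecaster could see the drawn structures and which bonds change, and it could see no number of the calculation. In kind, the step is an attack of an anion on an aromatic carbon that bears a halogen. The substrate has a five-membered ring of three carbons, one sulfur and one nitrogen. A methyl group stands on the ring nitrogen, and an isopropyl group stands on the ring carbon next to sulfur. The ring carbon between sulfur and the ring nitrogen carries an exocyclic nitrogen, which bears a sulfonyl group with a benzene ring that holds a chlorine and a cyano group. C2 is the ring carbon that bears Cl3, and N6 is the charged nitrogen of the pyrrolide. C2-N6 forms and C2-Cl3 breaks.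

The forecaster pictured a ring with positive charge that the sulfonyl-stabilised nitrogen would balance. It judged that this would make C2 somewhat electrophilic. The forecaster argued that addition at C2 would push negative charge onto the neighbouring ring carbon, where only the sulfur and the distant sulfonyl-bearing unit could stabilise it. It expected the methyl and isopropyl groups flanking C2 to hinder the approach. The forecaster thought of the pyrrolide as a soft, delocalised anion that would gain less from bonding than a localised one. The forecaster assumed that in the gas phase the anion would lie well stabilised against the aryl sulfonyl part, and that this would deepen the reference minimum. The forecaster concluded that all of these points should enter the height of the barrier. The forecaster reasoned that a modestly activated carbon and a fair leaving group should give a transition state with C2-Cl3 noticeably stretched and C2-N6 fairly long.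

The neural network potential OrbMol v2 supplied both geometries and energies. Gas-phase free energy (298 K and 1 atm, Grimme's treatment of low modes) is meant, measured from the partners' complex. The calculation puts the step at a barrier of 14.7 kcal/mol. The blind guess of 22.0 kcal/mol for the barrier proved 7.3 kcal/mol too high. For the step as a whole, it has a reaction energy of -33.0 kcal/mol between the two end minima, with the products still together as one complex. The start is one located arrangement of the partners, in one conformer, which need not be the lowest.

The charges and the Wiberg bond orders stem from GFN2-xTB. The pyrrolide has given up electron density at the saddle point, and the substrate has taken up electron density at the saddle point. The optimised structure of the saddle point carries a C2-N6 bond order of 0.50 at the saddle and a C2-Cl3 bond order of 0.84.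

For the bond to chlorine, the reactant shows a C2-Cl3 separation of 1.71 Å at the reactant end, and the saddle point shows C2-Cl3 of length 1.83 Å at the saddle. The guess of 2.15 Å for C2-Cl3 came out 0.32 Å too long. For the bond to the pyrrolide, the product shows C2-N6 at 1.40 Å at the product end, and the saddle point shows C2-N6 at 1.84 Å at the saddle. The guess of 1.87 Å for C2-N6 came out 0.03 Å too long. The potential imitates ωB97M-V/def2-TZVPD. The energy of the saddle point was lowered by three tenths of a kcal/mol, to agree with DFT on steps of this kind.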